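What does "the barrier" of this step mean, given that one saddle point can be quoted as several correct numbers?

The structures come first, in `[CH:6]#[N+:1][S-:2].COc1ccc(/[N:3]=[CH:5]/C)cc1>>COc1ccc([N:3]2[S:2][N:1]=[CH:6][C@H:5]2C)cc1`. C5 carries a methyl group and a hydrogen and is double-bonded to N3, and N3 carries a para-methoxyphenyl ring. C6 carries one hydrogen and is triple-bonded to N1. N1 bears the positive formal charge, and its neighbour S2 bears the negative one. On the right, C6-C5 and S2-N3 are new bonds, and C5-N3 drops to a single bond. C6-N1 is drawn triple on the left and double on the right. The product holds a five-membered ring. As drawn, from left to right, this step is a 1,3-dipolar cycloaddition of a nitrile sulfide to an imine. This way round is one of two ways in which these two partners could add; calculation alone does not settle which way such partners take in an experiment.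

Three questions are open. How high is the climb to the saddle point? From which starting point is it counted? How far does the number move when the geometries stay and the method of the energy changes?

Unless something else is named, an energy here is an electronic energy at ωB97M-V/def2-TZVP on geometries from B3LYP-D3(BJ)/def2-SVP in the gas phase and a barrier is counted from the separated molecules. For this step the calculation gives a 16.6 kcal/mol barrier at ωB97M-V/def2-TZVP//B3LYP-D3(BJ)/def2-SVP in the gas phase, in electronic energy, above the separated molecules.

The separated molecules are one possible zero. The two partners also form a complex, and this minimum at the reactant end of the path is a starting point of its own. The same saddle point carries a 25.0 kcal/mol barrier at ωB97M-V/def2-TZVP//B3LYP-D3(BJ)/def2-SVP in the gas phase, in electronic energy, above the complex of the two partners. How far apart do the two zeros lie on the level of the geometries? Counted from the complex of the two partners the barrier in electronic energy at B3LYP-D3(BJ)/def2-SVP in the gas phase is 9.1 kcal/mol higher than counted from the separated molecules. The depth of the complex is no sharp number here: in a double-zeta basis close partners borrow each other's basis functions, and that lowers both the complex and the transition state by a few kcal/mol against the separated molecules.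

Now the structures stay as they are and the method of the energy is varied. What does each level give on the same structures? With the saddle point and the minima on both sides kept as optimised at B3LYP-D3(BJ)/def2-SVP, the barrier in electronic energy above the separated molecules in the gas phase comes to 9.1 kcal/mol at B3LYP-D3(BJ)/def2-SVP, 11.7 kcal/mol at B3LYP-D3(BJ)/def2-TZVP, 16.2 kcal/mol at ωB97X-D/6-311+G(d,p), 14.6 kcal/mol at ωB97X-D/def2-SVP and 16.6 kcal/mol at ωB97M-V/def2-TZVP. Each of these can also be set against the level of the geometries. With the functional kept and the basis set changed, from B3LYP-D3(BJ)/def2-SVP to B3LYP-D3(BJ)/def2-TZVP//B3LYP-D3(BJ)/def2-SVP the barrier, counted from the separated molecules, rises by 2.6 kcal/mol; both barriers are in electronic energy in the gas phase. With the basis set kept and the functional changed, from B3LYP-D3(BJ)/def2-SVP to ωB97X-D/def2-SVP//B3LYP-D3(BJ)/def2-SVP the barrier, counted from the separated molecules, rises by 5.5 kcal/mol; both barriers are in electronic energy in the gas phase. With functional and basis set both changed, from B3LYP-D3(BJ)/def2-SVP to ωB97X-D/6-311+G(d,p)//B3LYP-D3(BJ)/def2-SVP the barrier, counted from the separated molecules, rises by 7.1 kcal/mol; both barriers are in electronic energy in the gas phase.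

Where does the step lead once the ring has closed? The step shows a reaction energy of -17.9 kcal/mol at B3LYP-D3(BJ)/def2-SVP in the gas phase, in electronic energy, between the minima at the two ends of the path. It also shows a reaction energy of -27.3 kcal/mol at ωB97M-V/def2-TZVP//B3LYP-D3(BJ)/def2-SVP in the gas phase, in electronic energy, between the minima at the two ends of the path.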